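The reactant, `C[CH:5](C)[C:2]1([Se@@:7](C)=[O:9])CCC1`, is a four-membered carbon ring with two groups on one ring carbon: an isopropyl group and a selenium atom bearing a methyl group and a doubly bonded oxygen. The step as drawn is `C[CH:5](C)[C:2]1([Se@@:7](C)=[O:9])CCC1>>C[C:5](C)=[C:2]1CCC1.C[Se:7][OH:9]`. The step drawn here, read from left to right, is a selenoxide syn elimination. C2 is the ring carbon that holds both groups, and Se7 is the selenium on it. C5 is the central carbon of the isopropyl group and holds H5, its one hydrogen, while O9 is the oxygen on Se7. Read along the bonds, H5, C5, C2, Se7 and O9 form one connected chain, and every bond that changes lies on it or joins its two ends. The product side holds two separate molecules. One is the alkene `C[C:5](C)=[C:2]1CCC1`, and the other is `C[Se:7][OH:9]`, a selenium compound with a methyl group and a hydroxyl group. H5-O9 forms. H5-C5 breaks, and C2-Se7 breaks. C5-C2 rises to a double bond. The selenium-oxygen link, drawn double on the left, is drawn single on the right. Se7 is drawn with a defined configuration in the reactant, and that stereocentre is gone from the product side. In this class one molecule becomes two; each reaction energy is the difference between the separate, relaxed molecules of the two sides: what the product side has, less what the reactant side has; everything here is at B3LYP-D3(BJ)/def2-SVP in the gas phase, the geometries and harmonic frequencies too. This step's reaction energy is 0.2 kcal/mol in electronic energy and -2.9 kcal/mol with zero-point energy: a correction of -3.1 kcal/mol. Zero-point energy is what vibrations hold even at absolute zero, and the correction is its change from the reactant side to the product side; two molecules made from one have fewer vibrations together than the one had. Taking every class together, over 8,900 computed steps in which one molecule becomes two, none larger than 27 non-hydrogen atoms, the median of the corrections is -3.7 kcal/mol and four in five fall between -5.0 kcal/mol and -2.4 kcal/mol; for any such step of a class not counted here the rule by the count of molecules says: take 3.7 kcal/mol off its electronic reaction energy; margin 1.3 kcal/mol. Counting this class alone, 158 steps give a median correction of -2.3 kcal/mol, four in five between -2.7 kcal/mol and -1.9 kcal/mol; the step told here stands under that range. With the class known, take 2.3 kcal/mol off a further step's electronic reaction energy to get the one with zero-point energy, with a margin of 0.4 kcal/mol, and at least four in five of the counted corrections lie that near the median; what the margin covers is the correction's spread, not the error of a reaction energy. For this step the count of molecules alone leads to -3.5 kcal/mol, the calculation to -2.9 kcal/mol: a gap of 0.6 kcal/mol, inside the count's margin of 1.3 kcal/mol. With the class known, 0.2 kcal/mol less 2.3 kcal/mol comes to -2.1 kcal/mol, which leaves 0.8 kcal/mol to the computed -2.9 kcal/mol, outside the class's margin of 0.4 kcal/mol; of the two the rule by the count of molecules lands nearer.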